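Start with the reaction as drawn, and read off which groups sit where: `CC[C:5]#[N+:7][CH2-:9].C[C:6]#[C:2]Br>>CC[C:5]1=[N:7][CH2:9][C:2](Br)=[C:6]1C`. The step drawn here, read from left to right, is a 1,3-dipolar cycloaddition of a nitrile ylide to an alkyne.

What do you see on the ylide, `CC[C:5]#[N+:7][CH2-:9]`? An ethyl group sits on C5, and C5 carries a triple bond to N7. N7 has the formal positive charge and a single bond to C9. C9 is a methylene end: two hydrogens and the formal negative charge. You have a chain of three heavy atoms, C5, N7 and C9, and N7 bears nothing beyond its two neighbours.

Now the alkyne, `C[C:6]#[C:2]Br`. What sits at its two carbons? A methyl group sits on C6 and a bromine atom on C2, one substituent on each, and the triple bond C6-C2 joins them.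

Which atoms pair up? Read the labels on the right-hand side of the reaction. C5 is joined to C6, and C9 is joined to C2. Two bonds form, then, C5-C6 and C9-C2, and each of them links the ylide to the alkyne. And what becomes of the triple bond C6-C2? On the right-hand side it is drawn as a double bond.

What is new in the product, `CC[C:5]1=[N:7][CH2:9][C:2](Br)=[C:6]1C`? It has a five-membered ring of C5, N7, C9, C2 and C6. C5 bears its ethyl group and now a double bond to N7, C9 is a neutral ring methylene, and C2 and C6 are the two alkene carbons of the ring, with bromine on C2 and methyl on C6.

Counted from the separated molecules; in this class two molecules meet at the saddle point; all at B3LYP-D3(BJ)/def2-SVP, geometries and harmonic frequencies too, as ideal gases at 298.15 K and 1 atm each. The Gibbs free energy of activation is the electronic barrier plus the changes in zero-point energy and thermal enthalpy, plus the entropy term, which is minus the temperature times the change in entropy. 6.2 kcal/mol in electronic energy, 17.7 kcal/mol in free energy: a correction of +11.5 kcal/mol. By itself the entropy term is +10.8 kcal/mol: two molecules that moved freely are one unit at the saddle point, and that motion is now vibration. 31 reactions counted for the class: a median correction of +12.4 kcal/mol, four in five between +11.3 kcal/mol and +13.9 kcal/mol; here it lies inside that range. A margin of 1.5 kcal/mol around the electronic barrier plus 12.4 kcal/mol took in at least four in five of these reactions: keep it for a further reaction. For this reaction the sum is 18.6 kcal/mol, the computed barrier 17.7 kcal/mol: a gap of 0.9 kcal/mol, inside the margin.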